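The bonds to make and break carry their atom labels in this drawing: `C#CC[C@@H:5]([C:8]#[CH:3])[OH:7]>>C#CC[CH:5]=[C:8]=[CH:3][OH:7]`. Sorted by what happens to the bonds, this step stands with steps that start from one molecule, from two public data sets, recomputed alike, in which likewise a carbon-oxygen bond forms, a carbon-oxygen bond breaks, a carbon-carbon single bond becomes a double bond and a carbon-carbon triple bond becomes a double bond. Of a structure only the changing bonds, and which of them have an atom in common, decide on membership; 8 non-hydrogen atoms is the largest member's size. O7-C3 is the bond to make and O7-C5 the bond to break: the hydroxyl oxygen has to leave C5 and end up on C3, at the other end of the three-carbon run C5, C8, C3. Reading the starting material as a synthetic chemist, I see a secondary propargylic alcohol with two alkyne arms. C5 is its stereocentre and carries four different groups: one hydrogen, the hydroxyl group through O7, a propargyl arm, which is a methylene group ending in a terminal alkyne, and the ethynyl group made up of C8 and C3. C8 is bonded to C5 and triply bonded to C3, and C3 carries one hydrogen. Both drawings are neutral, and the two molecules are isomers. C8-C3 drops to a double bond and C5-C8 rises to a double bond. The product is an allene with C8 as its middle carbon; C3 now bears the hydroxyl group and one hydrogen, and C5 bears one hydrogen and the propargyl arm. At the saddle point the reacting atoms O7, C3, C8 and C5 form a ring of four atoms. Counted from the minimum at the reactant end of the path: electronic energies, gas phase, geometries from B3LYP-D3(BJ)/def2-SVP throughout. At M06-2X/def2-TZVP this step's barrier is 71.8 kcal/mol, at ωB97M-V/def2-TZVP 66.8 kcal/mol: a move by -5.0 kcal/mol. The class's own record, 34 steps computed alike: a median move of -5.3 kcal/mol, eight of ten from -6.0 kcal/mol to -4.7 kcal/mol: this step lies inside that span. Take the barrier at M06-2X/def2-TZVP of a next step computed alike and add the median of its class; the barrier at ωB97M-V/def2-TZVP should lie within 0.7 kcal/mol of that: the sum lay that near in eight of ten or more of the steps counted. If nothing is added, this step's barrier at M06-2X/def2-TZVP is 5.0 kcal/mol off the one at ωB97M-V/def2-TZVP; adding the median gives 66.5 kcal/mol and leaves 0.3 kcal/mol: within the allowance. This step is one of the 34 steps counted.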